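`COc1ccc(cc1)[C@H]1Oc2ccc(cc2[C@@H]1C)[CH:1]=[O:3].CN1[C:7]N(C(=C1C)C)C.CO`

A bond has to be made between C1 and C7, in this reaction as drawn: `COc1ccc(cc1)[C@H]1Oc2ccc(cc2[C@@H]1C)[CH:1]=[O:3].CN1[C:7]N(C(=C1C)C)C.CO>>c12cc([C@H:1]([c:7]3[n+](c(c(n3C)C)C)C)[O-:3])ccc1O[C@H](c1ccc(OC)cc1)[C@H]2C.CO`. C1-O3 becomes a single bond, and in the product O3 carries a negative charge.

What happens here is an addition of an N-heterocyclic carbene to an aldehyde, with methanol beside the oxygen.

What sits on the reacting atoms? C1 is the aldehyde carbon of the substrate, bearing O3, a hydrogen and a benzene ring. That benzene ring is fused to a five-membered ring with an oxygen in it, and the aldehyde group stands para to this ring oxygen. The five-membered ring also carries a methyl group and a methoxyphenyl group.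

C7 is the carbene carbon of the tetramethylimidazolylidene. It lies between two nitrogens, each with a methyl group, and the remaining two ring carbons carry methyl groups as well. In the product C7 is bonded to C1, and the positive charge is drawn on the ring that holds C7. The methanol is drawn unchanged on both sides.

How close do the two carbons come at the saddle point? The computed structure shows C1-C7 at 2.05 Å in the transition state.

How far have the two bonds changed in that same structure? The bond orders are Wiberg's, from GFN2-xTB. The calculation finds C1-C7 with a bond order of 0.40 in the transition state, beside C1-O3 with a bond order of 1.54.

And what does the new bond look like in the product? There the structure has a C1-C7 distance of 1.54 Å at the path's product end.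

Now the energies. For these, barriers are counted from the minimum at the start of the path, as gas-phase free energy (low modes treated after Grimme, 298 K, 1 atm); at the reactant end the molecules lie together as a single complex. Both energies and geometries stem from OrbMol v2, a neural network potential. The potential approximates ωB97M-V with def2-TZVPD. Every electronic energy includes a correction from a small network taught on related steps at the potential's target DFT level.

How high is the transition state? The calculation puts the step at a barrier that comes to 9.8 kcal/mol. Just one starting conformer and arrangement of the partners was followed.

Where does the step finish? Computed for the whole step, there is an energy change of 0.8 kcal/mol from start to end of the path, with the products together as one complex. A hydrogen bond that is not drawn joins a hydroxyl hydrogen of the methanol to O3 at all three points. The thermal terms come from the potential without the correction.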